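Let us begin with what the forecaster had on the desk, and what it lacked. It saw no number of the calculation, and it saw the two structures and the bonds that change. You start from the same place, so here is the drawing: `O=C1CC[N+:9](=[CH2:8])[N-:7]1.Clc1cccc(C[C:4]#[CH:6])c1>>O=C1CC[N:9]2[CH2:8][CH:6]=[C:4](Cc3cccc(Cl)c3)[N:7]12`. The step drawn here, read from left to right, is a 1,3-dipolar cycloaddition of an azomethine imine to an alkyne. Partner A is `[CH2:8]=[N+:9]1CCC(=O)[N-:7]1`, which bears N7, C8 and N9, and partner B is `[CH:6]#[C:4]Cc1cccc(Cl)c1`, which bears C4 and C6.

Take your time with the labels and read the drawing with me. What do you see in partner A? N9 carries the formal positive charge and is double-bonded to the methylene carbon C8. N7 carries the formal negative charge and sits next to the carbonyl group. And in partner B? C6 is the terminal alkyne carbon, while C4 is the internal one and bears the chlorobenzyl group. Two bonds form, C8-C6 and N7-C4. The product carries a second five-membered ring fused to the first. In the product, C8-N9 is a single bond and C6-C4 a double bond.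

What would you expect from this? The forecaster reasoned that C8 carried the larger frontier-orbital coefficient for the dominant interaction. It expected the open terminal carbon C6 to favour early engagement, so C8-C6 should be the more advanced bond. N7-C4 should lag and be noticeably longer, since it would join a delocalized amide nitrogen to the substituted alkyne carbon. The forecaster guessed a distance for each bond at the transition state.

How high should the barrier be? The forecaster reasoned that alkynes were poorer dipolarophiles than comparable alkenes because bending toward the product geometry would cost more. It judged that the chloroaryl benzyl group would supply no electronic activation. With a stabilized cyclic dipole, it expected a barrier above that of activated dipolarophiles, and it guessed a figure for it.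

And the look of the transition state? The forecaster reasoned that considerable bond formation at C8-C6 would be needed while N7-C4 stayed distant and the alkyne stayed partly bent. It concluded that the transition state should be central, midway between reactant and product.

Now open the calculation, and begin with the distances. Where does C8-C6 arrive? The calculation has a C8-C6 distance of 1.51 Å at the product end of the path. And at the transition state? There the optimised structure shows a C8-C6 distance of 2.13 Å at the transition state. The forecast of 2.15 Å for C8-C6 came out 0.02 Å too long, which counts as a hit.

Ask the same two questions of the other new bond. N7-C4 comes to an N7-C4 distance of 1.40 Å at the product end of the path. Step back to the transition state and you find an N7-C4 distance of 2.43 Å at the transition state. The forecast of 2.45 Å for N7-C4 came out 0.02 Å too long, which counts as a hit.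

What does the motion across the saddle point look like? The optimised structure has a single imaginary frequency of 387i cm-1. Of the stretching of the two forming bonds in the imaginary mode, C8-C6 makes up 76%. The path runs in one stage.

Next come the bond orders. The bond orders are of Wiberg's kind, in the IAO basis and the charges are IAO charges, at B3LYP-D3(BJ)/def2-SVP. The two new bonds show a C8-C6 bond order of 0.37 at the transition state and an N7-C4 bond order of 0.20. The two old bonds show a C8-N9 bond order of 1.39 and a C6-C4 bond order of 2.50. How far has each new bond come? C8-C6 has covered 36% of the way to its product bond order, and N7-C4 has covered 19% of the way to its product bond order. On average the two forming bonds stand at 27% of their change in bond order. The blind forecast that the transition state would be central does not hold: the saddle point is early.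

What about the frontier orbitals of the two partners? The gap from the HOMO of partner A to the LUMO of partner B at B3LYP-D3(BJ)/def2-SVP, 5.6 eV, is larger than the gap from the HOMO of partner B to the LUMO of partner A at B3LYP-D3(BJ)/def2-SVP, 5.0 eV.

That leaves the energy. The level is ωB97M-V/def2-TZVP//B3LYP-D3(BJ)/def2-SVP in the gas phase, the energies are given in electronic energy and a barrier is counted from the complex of the two partners, unless something else is named. Over the whole step the calculation finds a -52.5 kcal/mol reaction energy in electronic energy between the minima at the two ends of the path at ωB97M-V/def2-TZVP//B3LYP-D3(BJ)/def2-SVP in the gas phase. And the climb to the transition state? It comes out as a barrier of 16.0 kcal/mol in electronic energy above the complex of the two partners at ωB97M-V/def2-TZVP//B3LYP-D3(BJ)/def2-SVP in the gas phase. The blind forecast of 19.0 kcal/mol for the barrier in electronic energy above the complex of the two partners at ωB97M-V/def2-TZVP//B3LYP-D3(BJ)/def2-SVP in the gas phase came out 3.0 kcal/mol too high.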